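`[CH:7]#[N+:4][O-:8].CC[C:3](C)=[CH2:9]>>CC[C@@:3]1(C)[O:8][N:4]=[CH:7][CH2:9]1`

`Br[C:7]#[N+:4][O-:8].CC[C:3](C)=[CH2:9]>>CC[C@:3]1(C)[O:8][N:4]=[C:7](Br)[CH2:9]1`

Each of the two reactions drawn here, read from left to right, is a 1,3-dipolar cycloaddition of a nitrile oxide to an alkene.

One change separates the two structures: the hydrogen member has a hydrogen on C7, the bromo member a bromine on C7. In each member the nitrile oxide is the chain C7, N4, O8, with a triple bond C7-N4, a formal positive charge on N4 and a formal negative charge on O8. The alkene partner is the same molecule in both: C3 carries a methyl and an ethyl group and is double-bonded to the methylene end C9. In both reactions C7-C9 forms and O8-C3 forms. C9-C3 drops to a single bond, and C7-N4 drops to a double bond. The varied group sits directly on C7, a reacting atom that gains a bond. Each product is a ring of five atoms, C3, O8, N4, C7 and C9, with the hydrogen or the bromine still on C7 and the methyl and ethyl groups on C3.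

Every barrier below is an electronic energy in the gas phase; the energies at both levels rest on the geometries optimised at B3LYP-D3(BJ)/def2-SVP; a gap is called only where it is larger than 1.0 kcal/mol; the zero of both barriers is the separated molecules. The hydrogen member comes to a barrier of 9.5 kcal/mol at B3LYP-D3(BJ)/def2-SVP, the bromo member to one of 4.9 kcal/mol; the gap is 4.6 kcal/mol, and the lower barrier is the bromo member's. For the hydrogen member the barrier at B3LYP-D3(BJ)/def2-TZVP is 11.6 kcal/mol, for the bromo member it is 6.6 kcal/mol, a gap of 5.0 kcal/mol with the bromo member as the lower. With the change of level the hydrogen member's barrier moves by +2.1 kcal/mol and the bromo member's by +1.7 kcal/mol; the gap, the bromo member's barrier less the hydrogen member's, goes from -4.6 kcal/mol to -5.0 kcal/mol: a move of 0.4 kcal/mol. Taking the counted pairs of the class together, 781 pairs of 884 reactions, a gap moves by 0.3 kcal/mol in the median where a barrier moves by 2.8 kcal/mol (sizes alone), and by 0.7 kcal/mol or less in eight pairs of ten; where the gap is called at B3LYP-D3(BJ)/def2-SVP, in 445 pairs, the order holds at B3LYP-D3(BJ)/def2-TZVP in 378, turns in none and is too close to call in 67; this pair is among those counted. If a further pair of this class is in question, what the gap is at B3LYP-D3(BJ)/def2-SVP serves as the estimate at B3LYP-D3(BJ)/def2-TZVP, and 0.7 kcal/mol is what eight of ten keep within; the barriers themselves move at least twice as far: 2.8 kcal/mol in the median against 0.3 kcal/mol; the 0.7 kcal/mol comes from the spread of the gaps' moves and holds nothing of the error of either level. The gap of this pair moves by 0.4 kcal/mol, which lies within the 0.7 kcal/mol of eight in ten; and the order stands: the lower barrier is the bromo member's at B3LYP-D3(BJ)/def2-SVP and at B3LYP-D3(BJ)/def2-TZVP.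

How often such an estimate holds was counted on some computed cases of the class; for further cases it may hold less often.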